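`[H]/N=[C:4](\C)[CH2:7][CH2:2][O:6]O`

The bond C4-O6 has to be made and the bonds C7-C4 and C2-O6 have to be broken in the reaction `[H]/N=[C:4](\C)[CH2:7][CH2:2][O:6]O>>[CH2:2]=[CH2:7].[H]/N=[C:4](\C)[O:6]O`. This step is classed by the bonds that change in it: a carbon-oxygen bond forms, a carbon-carbon bond breaks, a carbon-oxygen bond breaks and a carbon-carbon single bond becomes a double bond; the other members are steps that start from one molecule, taken from two public data sets and computed anew, that share this pattern. The class takes in which changing bonds share an atom and leaves out all else in a structure; in size the members go up to 10 non-hydrogen atoms. The reactant `[H]/N=[C:4](\C)[CH2:7][CH2:2][O:6]O` is one open-chain molecule, a hydroperoxide with an imine at the other end of its chain. C4 is the imine carbon: it has a double bond to a nitrogen that bears one hydrogen, and it also carries a methyl group and C7. C7 and C2 are two adjacent methylene groups, each with two hydrogens; C7 is joined to C4, and C2 is joined to O6. O6 belongs to the hydroperoxy group, and its second bond runs to a terminal oxygen that carries a hydrogen. Along the chain, C7 and C2 lie between C4 and O6. At the saddle point the reacting atoms C4, C7, C2 and O6 form a ring of four atoms. Two molecules result. One is ethene, `[CH2:2]=[CH2:7]`, in which C2-C7 rises to a double bond. The other is `[H]/N=[C:4](\C)[O:6]O`, in which C4 now bears O6 where it bore C7, and O6 bears C4 where it bore C2. Counted from the minimum at the reactant end of the path: electronic energies, gas phase, geometries from B3LYP-D3(BJ)/def2-SVP throughout. -1.8 kcal/mol: by so much this step's barrier moves from M06-2X/def2-TZVP, 80.3 kcal/mol, to ωB97M-V/def2-TZVP, 78.5 kcal/mol. Among the 343 steps of its class computed alike the median move is -2.2 kcal/mol; between -3.1 kcal/mol and -0.5 kcal/mol lie eight of ten: this step lies inside that span. The barrier at M06-2X/def2-TZVP with the class's median added came within 1.7 kcal/mol of the barrier at ωB97M-V/def2-TZVP in eight of ten or more of these steps: allow for as much on a next step of the class. With nothing added this step's barriers at M06-2X/def2-TZVP and at ωB97M-V/def2-TZVP lie 1.8 kcal/mol apart; once the median is added the distance is 0.4 kcal/mol (the sum: 78.1 kcal/mol): within the allowance. This step belongs to the 343 steps counted.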